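Look at what sits on the reacting atoms in `C=C/[CH:3]=[N+:5](/C)[O-:8].CO[C:9](C)=[CH2:7]>>C=C[C@H:3]1[N:5](C)[O:8][CH2:7][C@:9]1(C)OC`. C3 carries a vinyl group and one hydrogen, and it is double-bonded to N5. N5 bears a methyl group and O8. On the other partner, C9 carries a methyl group and a methoxy group, and C7 is a bare methylene end.

As drawn, from left to right, this step is a 1,3-dipolar cycloaddition of a nitrone to an alkene.

The new bonds are C3-C9 and O8-C7, and they close a ring of five atoms. C3-N5 drops to a single bond, and C9-C7 drops to a single bond as well.

How hard should that be? The forecaster reasoned that the methoxy group on C9 would push electron density onto C7. It argued that the best orbital match would therefore join C3 to C7. The forecaster thought that joining C3 to C9 would give up that match and build a quaternary center. It reasoned that the barrier would have to pay for both. The forecaster reasoned that turning two pi bonds into two sigma bonds and a ring would run downhill, and it thought that lost conjugation, the new ring and the quaternary center would give part of that back.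

Now for energies. Unless something else is named, an energy here is an electronic energy at ωB97M-V/def2-TZVP on geometries from B3LYP-D3(BJ)/def2-SVP in the gas phase and a barrier is counted from the separated molecules. The calculation gives this step a barrier of 25.0 kcal/mol at ωB97M-V/def2-TZVP//B3LYP-D3(BJ)/def2-SVP in the gas phase, in electronic energy, above the separated molecules. On the height of the climb, the blind forecast of 18.0 kcal/mol for the barrier in electronic energy above the separated molecules at ωB97M-V/def2-TZVP//B3LYP-D3(BJ)/def2-SVP in the gas phase proved 7.0 kcal/mol too low.

Next, the same geometries under other methods. One set of structures, the saddle point and the minima on both sides as optimised at B3LYP-D3(BJ)/def2-SVP, gives a barrier in electronic energy above the separated molecules in the gas phase of 20.4 kcal/mol at B3LYP-D3(BJ)/def2-SVP, 19.7 kcal/mol at B3LYP-D3(BJ)/6-31G(d), 20.0 kcal/mol at M06-2X/6-31G(d), 26.3 kcal/mol at M06-2X/def2-TZVP and 25.0 kcal/mol at ωB97M-V/def2-TZVP. Each can be set against the level that made the geometries. The first comparison changes the basis set alone: from B3LYP-D3(BJ)/def2-SVP to B3LYP-D3(BJ)/6-31G(d)//B3LYP-D3(BJ)/def2-SVP the barrier, counted from the separated molecules, moves by 0.7 kcal/mol: the two values count as about the same; both barriers are in electronic energy in the gas phase. The second changes the functional too: from B3LYP-D3(BJ)/def2-SVP to M06-2X/6-31G(d)//B3LYP-D3(BJ)/def2-SVP the barrier, counted from the separated molecules, moves by 0.4 kcal/mol: the two values count as about the same; both barriers are in electronic energy in the gas phase. The third moves to M06-2X/def2-TZVP: from B3LYP-D3(BJ)/def2-SVP to M06-2X/def2-TZVP//B3LYP-D3(BJ)/def2-SVP the barrier, counted from the separated molecules, rises by 5.9 kcal/mol; both barriers are in electronic energy in the gas phase.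

The path ends at `C=C[C@H]1N(C)OC[C@]1(C)OC`. The step has a reaction energy of -19.1 kcal/mol at ωB97M-V/def2-TZVP//B3LYP-D3(BJ)/def2-SVP in the gas phase, in electronic energy, between the minima at the two ends of the path. It also shows a reaction energy of -10.3 kcal/mol at B3LYP-D3(BJ)/def2-SVP in the gas phase, in electronic energy, between the minima at the two ends of the path. The two sides show a reaction energy of -20.5 kcal/mol at ωB97M-V/def2-TZVP//B3LYP-D3(BJ)/def2-SVP in the gas phase, in electronic energy, between the separate, relaxed molecules of the two sides. The blind forecast of -24.0 kcal/mol for the reaction energy in electronic energy between the separate, relaxed molecules of the two sides at ωB97M-V/def2-TZVP//B3LYP-D3(BJ)/def2-SVP in the gas phase proved 3.5 kcal/mol too low.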